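`CCC[C:8]#[N+:6][S-:9].c1csc([C:2]#[CH:1])c1>>CCC[c:8]1[n:6][s:9][cH:1][c:2]1-c1cccs1`

`CCC[C:8]#[N+:6][S-:9].FC(F)(F)[C:2]#[CH:1]>>CCC[c:8]1[n:6][s:9][cH:1][c:2]1C(F)(F)F`

Each of the two reactions drawn here, read from left to right, is a 1,3-dipolar cycloaddition of a nitrile sulfide to an alkyne.

The partner that stays the same in both reactions is the nitrile sulfide `CCC[C:8]#[N+:6][S-:9]`: a propyl group stands on C8, C8 is triply bonded to N6, which carries the formal positive charge, and N6 is bonded to S9, which carries the formal negative charge. The other partner is in each case a terminal alkyne, with C1 bearing the hydrogen and C2 bearing the substituent. In the 2-thienyl member and the trifluoromethyl member alike, two bonds form: C8-C2 and S9-C1. No bond breaks; C8-N6 and C2-C1, triple as drawn in the reactants, remain as bonds of the new ring, which runs S9, N6, C8, C2, C1. The one group that is changed sits directly on C2, an end of the new bond C8-C2: it is a thiophene ring joined through the carbon next to its sulfur in the 2-thienyl member, `[CH:1]#[C:2]c1cccs1`, and a carbon bearing three fluorines in the trifluoromethyl member, `[CH:1]#[C:2]C(F)(F)F`. Each product is an isothiazole, a five-membered ring holding sulfur and nitrogen side by side. The propyl group on C8 and the changed group on C2 stand on neighbouring ring atoms, and C1 keeps its hydrogen: `CCCc1nscc1-c1cccs1` and `CCCc1nscc1C(F)(F)F`.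

Which barrier is the lower is said only for gaps over 1.0 kcal/mol; all barriers here are electronic energies in the gas phase; the geometries come from B3LYP-D3(BJ)/def2-SVP for both levels; for either member a barrier is the height above the separated molecules. At M06-2X/def2-TZVP the barrier is 12.0 kcal/mol for the 2-thienyl member and 7.0 kcal/mol for the trifluoromethyl member: the trifluoromethyl member has the lower barrier, by 5.0 kcal/mol. At ωB97M-V/def2-TZVP the calculation gives 10.1 kcal/mol for the 2-thienyl member and 5.7 kcal/mol for the trifluoromethyl member; the trifluoromethyl member's is the lower by 4.4 kcal/mol. Between M06-2X/def2-TZVP and ωB97M-V/def2-TZVP the two barriers move by -1.9 kcal/mol (the 2-thienyl member) and -1.3 kcal/mol (the trifluoromethyl member): the gap (the trifluoromethyl member's barrier less the 2-thienyl member's) goes from -5.0 kcal/mol to -4.4 kcal/mol and so moves by 0.6 kcal/mol. Among 363 counted pairs that 281 reactions of the class form, the median size of a barrier's move is 1.9 kcal/mol, that of a gap's move 0.1 kcal/mol; 0.4 kcal/mol or less is the move of eight gaps in ten; 131 of the pairs have a gap that is called at M06-2X/def2-TZVP: at ωB97M-V/def2-TZVP the order is kept in 108 of these, turned round in none and too close to call in 23; the count takes in this pair too. Where a further pair of the class comes in, what the gap is at M06-2X/def2-TZVP serves as the estimate at ωB97M-V/def2-TZVP, and eight of ten stay within 0.4 kcal/mol of that; a barrier by itself moves by 1.9 kcal/mol in the median, at least twice as far as a gap (0.1 kcal/mol); these numbers leave aside how near either level comes to the truth. Worked on this pair: a move of 0.6 kcal/mol, beyond the allowance of 0.4 kcal/mol; the order of the two holds, with the trifluoromethyl member the lower at M06-2X/def2-TZVP as at ωB97M-V/def2-TZVP.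

How often such an estimate holds was counted on some computed cases of the class; for further cases it may hold less often.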